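`O=C[C:5]([CH:4]=[CH2:3])=[CH2:9].FC(F)[CH:6]=[O:7]`

A formyl group sits on C5 of `O=C[C:5]([CH:4]=[CH2:3])=[CH2:9]`, the carbon that also carries C4 and C9, and a difluoromethyl group sits on C6 of the aldehyde `FC(F)[CH:6]=[O:7]`. The step as drawn is `O=C[C:5]([CH:4]=[CH2:3])=[CH2:9].FC(F)[CH:6]=[O:7]>>O=C[C:5]1=[CH:4][CH2:3][O:7][C@H:6](C(F)F)[CH2:9]1`. The new bonds are C9-C6 and C3-O7, and the product ring holds six atoms. C6-O7 drops to a single bond, as do C9-C5 and C4-C3, and C5-C4 rises to a double bond. The step drawn here, read from left to right, is a hetero-Diels-Alder reaction of a diene with a heterodienophile.

The forecaster reasoned that the formyl group would pull density out of the diene. It reasoned that the difluoromethyl group would do the same to the aldehyde, so neither partner should be a strong donor. The forecaster thought that the difluoromethyl group should still make the aldehyde a more willing dienophile. The diene formyl group was thought to lean the reaction toward inverse demand. The forecaster expected a carbonyl dienophile to be sluggish because of a strong carbon-oxygen pi bond. For the overall energy, one would expect two pi bonds to become two sigma bonds. The forecaster expected a clearly exothermic step, and it expected less driving force than in an all-carbon case because the carbon-oxygen pi bond given up would be strong.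

How high is the climb? For the numbers that answer this, unless the sentence names something else, read every energy as electronic energy at ωB97M-V/def2-TZVP on geometries from B3LYP-D3(BJ)/def2-SVP in the gas phase and every barrier as measured from the separated molecules. The calculation finds an 18.4 kcal/mol barrier in electronic energy above the separated molecules at ωB97M-V/def2-TZVP//B3LYP-D3(BJ)/def2-SVP in the gas phase. On the height of this saddle point, the blind forecast of 25.0 kcal/mol for the barrier in electronic energy above the separated molecules at ωB97M-V/def2-TZVP//B3LYP-D3(BJ)/def2-SVP in the gas phase proved 6.6 kcal/mol too high.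

Zero-point energy enters with a 20.3 kcal/mol barrier in electronic energy with zero-point energy above the separated molecules at ωB97M-V/def2-TZVP//B3LYP-D3(BJ)/def2-SVP in the gas phase. Enthalpy comes next, with a 19.3 kcal/mol barrier in enthalpy above the separated molecules at ωB97M-V/def2-TZVP//B3LYP-D3(BJ)/def2-SVP in the gas phase. The free energy of activation is the difference in Gibbs free energy between the saddle point and the starting molecules, the quantity that enters the rate of the step. As a free energy, the step shows a 33.9 kcal/mol barrier in free energy (harmonic, 1 atm) above the separated molecules at ωB97M-V/def2-TZVP//B3LYP-D3(BJ)/def2-SVP in the gas phase. Treating the low modes after Grimme gives a 34.2 kcal/mol barrier in free energy (low modes after Grimme, 1 atm) above the separated molecules at ωB97M-V/def2-TZVP//B3LYP-D3(BJ)/def2-SVP in the gas phase. The change of standard state leads to a 32.0 kcal/mol barrier in free energy (harmonic, 1 M) above the separated molecules at ωB97M-V/def2-TZVP//B3LYP-D3(BJ)/def2-SVP in the gas phase. With both changes in place, the calculation arrives at a 32.3 kcal/mol barrier in free energy (low modes after Grimme, 1 M) above the separated molecules at ωB97M-V/def2-TZVP//B3LYP-D3(BJ)/def2-SVP in the gas phase.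

Turning to the level of theory, keeping the structures of the saddle point and of the minima on both sides as B3LYP-D3(BJ)/def2-SVP gave them, the barrier in electronic energy above the separated molecules in the gas phase is 11.4 kcal/mol at B3LYP-D3(BJ)/def2-SVP, 17.9 kcal/mol at B3LYP/6-31G(d), 10.7 kcal/mol at B3LYP-D3(BJ)/6-31G(d), 17.9 kcal/mol at M06-2X/def2-TZVP and 18.4 kcal/mol at ωB97M-V/def2-TZVP. Three shifts follow from the same structures. In the first, going from B3LYP-D3(BJ)/def2-SVP to B3LYP/6-31G(d)//B3LYP-D3(BJ)/def2-SVP, in electronic energy in the gas phase, raises the barrier, counted from the separated molecules, by 6.5 kcal/mol. In the second, going from B3LYP-D3(BJ)/def2-SVP to B3LYP-D3(BJ)/6-31G(d)//B3LYP-D3(BJ)/def2-SVP, in electronic energy in the gas phase, moves the barrier, counted from the separated molecules, by 0.7 kcal/mol: the two values count as about the same. In the third, going from B3LYP-D3(BJ)/def2-SVP to M06-2X/def2-TZVP//B3LYP-D3(BJ)/def2-SVP, in electronic energy in the gas phase, raises the barrier, counted from the separated molecules, by 6.5 kcal/mol.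

The path ends with a -31.3 kcal/mol reaction energy in electronic energy between the minima at the two ends of the path at ωB97M-V/def2-TZVP//B3LYP-D3(BJ)/def2-SVP in the gas phase. Beside it stands a -30.2 kcal/mol reaction energy in electronic energy between the minima at the two ends of the path at B3LYP-D3(BJ)/def2-SVP in the gas phase. Counting from separate molecules gives a -37.5 kcal/mol reaction energy in electronic energy between the separate, relaxed molecules of the two sides at ωB97M-V/def2-TZVP//B3LYP-D3(BJ)/def2-SVP in the gas phase. The blind forecast of -21.0 kcal/mol for the reaction energy in electronic energy between the separate, relaxed molecules of the two sides at ωB97M-V/def2-TZVP//B3LYP-D3(BJ)/def2-SVP in the gas phase proved 16.5 kcal/mol too high.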